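The ring of six reacting atoms at the transition state, a boat, runs through the labelled atoms of `FC(F)(F)[C:1](=[CH2:5])[CH2:4][CH2:7][C:2](C(F)(F)F)=[CH2:6]>>FC(F)(F)[C:1]([CH2:5][CH2:6][C:2](C(F)(F)F)=[CH2:7])=[CH2:4]`. Going round it, one meets C1, C4, C7, C2, C6 and C5.

What is joined to what in the reactant? Read as an open chain, it runs C5, C1, C4, C7, C2, C6. C1 bears a trifluoromethyl group and a double bond to the methylene end C5. C2 bears the other trifluoromethyl group and a double bond to the methylene end C6. C4 and C7 are the methylene carbons of the two-carbon bridge, with C4 on C1 and C7 on C2.

Which bonds must change to reach the product? The two methylene ends of the reactant become neighbours: C5-C6 forms. The bridge is cut: C4-C7 breaks. C1-C4 rises to a double bond, and so does C7-C2. C5-C1 drops to a single bond, and so does C2-C6. One bond forms and one breaks, and the drawing is that of a Cope rearrangement.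

What comes out at the other end? The product as a plain structure is `C=C(CCC(=C)C(F)(F)F)C(F)(F)F`, identical to the reactant, `C=C(CCC(=C)C(F)(F)F)C(F)(F)F`. Only the labels differ. Its open chain runs C4, C1, C5, C6, C2, C7, so C4 and C7 are now the methylene ends, and C5 and C6 make up the bridge. C1 and C2 keep their trifluoromethyl groups throughout.

How high is the pass between these two identical structures?

Each number in a solvent rests on single points at the gas-phase geometries, in electronic energy at B3LYP-D3(BJ)/def2-SVP, and is set against the gas phase; the barrier is counted from the minimum at the reactant end of the path; up to 0.5 kcal/mol counts as about the same. In the calculation the boat transition state carries a barrier of 39.0 kcal/mol in the gas phase. In the conductor-like model acetonitrile lowers the barrier by 1.5 kcal/mol and toluene lowers it by 0.8 kcal/mol. In SMD acetonitrile lowers the barrier by 1.9 kcal/mol and toluene lowers it by 0.9 kcal/mol. For each solvent the two continuum models, the conductor-like one and SMD, give barriers within 0.5 kcal/mol of each other.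

Charges are IAO charges. The labelled atoms are C1 and C2, which bear the trifluoromethyl groups, the methylene ends C5 and C6, and the bridge carbons C4 and C7; at them C5-C6 forms, C4-C7 breaks, C1-C4 and C7-C2 rise to double bonds, and C5-C1 and C2-C6 drop to single bonds. The labelled atoms bear about as much charge, whatever its sign, at the transition state as at the reactant end of the path. Take 100 steps computed alike whose labelled atoms bear about as much charge, signs aside, at the transition state: acetonitrile in the conductor-like model lowers the barrier in 51 of them, leaves it about the same in 33 and raises it in 16; this step is among the 51 with the lower barrier; in SMD acetonitrile lowers this step's barrier.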